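The question is how high the barrier of the step `F[C:6]F.C[SiH:3](C)C>>C[Si:3](C)(C)[CH:6](F)F` stands and what its transition state looks like.

The forecaster thought that C6 would attack the Si3-H3 bond and draw H3 over to itself in one motion as Si3 bound to it. As drawn, from left to right, this step is an insertion of a singlet carbene into the Si-H bond of a hydrosilane. Partner A is `F[C:6]F`, which bears C6, and partner B is `C[SiH:3](C)C`, which bears Si3 and H3.

On the left of the drawing, C6 has two fluorines and no further neighbour, and Si3 carries three methyl groups and H3. On the right, C6 carries both fluorines, the former H3 and Si3, and Si3 keeps its three methyl groups. H3 starts on silicon and ends on carbon, so the product has silicon and hydrogen on the same carbon. C6-Si3 and C6-H3 form, and Si3-H3 breaks: two bonds form and one breaks in this step.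

The forecaster reasoned that the carbene would accept electron density from the Si3-H3 bond into its empty p orbital. It expected the two fluorines to matter a great deal. It reasoned that their lone pairs would donate into that same orbital and stabilise the singlet carbene strongly. The forecaster concluded that this would blunt the electrophilicity of C6 and raise the price of the transition state. The three methyl groups on Si3 should help a little, since they were expected to make the Si3-H3 bond a somewhat better donor. The forecaster assumed that they would also make Si3 more willing to carry a partial positive charge as H3 left. The forecaster judged that a real barrier would remain, counted from the complex of the two partners.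

The shape of the saddle point was the second matter. The forecaster reasoned that a stabilised carbene would push the transition state further along. It expected hydrogen transfer to stay the main event, with the Si3-H3 bond stretched and the C6-H3 bond forming. The forecaster concluded that this balance of partial bonds would place the transition state in the central region.

The calculation locates a saddle point with a single imaginary frequency of 319i cm-1, and the path runs in one stage. The breaking bond starts from Si3-H3 measuring 1.50 Å at the reactant end of the path and reaches Si3-H3 measuring 1.59 Å at the transition state. The forecast of 1.65 Å for Si3-H3 is 0.06 Å longer than the calculated value and counts as a hit. The new carbon-hydrogen bond settles with C6-H3 measuring 1.11 Å at the product end of the path, and on the way there stands C6-H3 measuring 1.67 Å at the transition state. The forecast of 1.45 Å for C6-H3 is 0.22 Å shorter than the calculated value. The new carbon-silicon bond runs from C6-Si3 measuring 2.15 Å to C6-Si3 measuring 1.93 Å at the product end of the path.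

On how far the bonds have come, by bond order is meant the Wiberg bond order in the IAO basis, by charge the IAO charge, at B3LYP-D3(BJ)/def2-SVP. The partial bonds stand at a C6-Si3 bond order of 0.45 at the transition state, a C6-H3 bond order of 0.39 and an Si3-H3 bond order of 0.52. C6-Si3 has covered 54% of the way to its product bond order, C6-H3 has covered 41% of the way to its product bond order and Si3-H3 has covered 43% of the way to its product bond order. The forecast that hydrogen transfer would stay the main event does not hold by this measure, which puts C6-Si3 ahead of both bonds to H3. The three forming and breaking bonds have made 46% of their change in bond order on average, with a synchronicity of 0.91 at the transition state. At the transition state, Si3-H3 and C6-H3 are about equally far along. The blind forecast that the transition state would be central holds: this is a central transition state.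

Charge moves between the molecules on this stretch of the path: partner A has taken up 0.19 e of charge at the transition state, and partner B has given up 0.19 e of charge at the transition state.

Now the energies. Barriers are counted from the complex of the two partners; unless something else is named they are given in free energy (harmonic, 1 M), in the gas phase, at ωB97M-V/def2-TZVP//B3LYP-D3(BJ)/def2-SVP. The shapes of the saddle point have their price: the electronic distortion energy of partner B at B3LYP-D3(BJ)/def2-SVP in the gas phase, 8.9 kcal/mol, is larger than that of partner A, 0.9 kcal/mol. Against this stands an electronic interaction energy of -1.6 kcal/mol between the two distorted partners at the transition state at B3LYP-D3(BJ)/def2-SVP in the gas phase. Over the whole step the calculation has a reaction energy in free energy (harmonic, 1 M) between the minima at the two ends of the path at ωB97M-V/def2-TZVP//B3LYP-D3(BJ)/def2-SVP in the gas phase that comes to -50.1 kcal/mol. The barrier in free energy (harmonic, 1 M) above the complex of the two partners in the gas phase, always with the saddle point and the minima on both sides as optimised at B3LYP-D3(BJ)/def2-SVP, comes to 15.3 kcal/mol at B3LYP-D3(BJ)/def2-SVP, 18.5 kcal/mol at B3LYP/6-31G(d), 12.0 kcal/mol at PBE0-D3(BJ)/def2-SVP, 16.4 kcal/mol at ωB97X-D/def2-TZVP and 16.4 kcal/mol at ωB97M-V/def2-TZVP. The blind forecast of 18.0 kcal/mol for the barrier in free energy (harmonic, 1 M) above the complex of the two partners at ωB97M-V/def2-TZVP//B3LYP-D3(BJ)/def2-SVP in the gas phase lies 1.6 kcal/mol over the calculated value and counts as a hit.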